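The 3-chlorophenyl member: `Clc1cccc([N:6]=[N+:7]=[N-:9])c1.C[C:1](C)=[CH2:2]>>C[C:1]1(C)[N:9]=[N:7][N:6](c2cccc(Cl)c2)[CH2:2]1`. The methyl member: `C[N:6]=[N+:7]=[N-:9].C[C:1](C)=[CH2:2]>>C[N:6]1[N:7]=[N:9][C:1](C)(C)[CH2:2]1`. Taken from left to right as drawn, each of the two reactions is a 1,3-dipolar cycloaddition of an azide to an alkene.

The 3-chlorophenyl member and the methyl member start from one and the same alkene: a double bond between C1 and C2, with two methyl groups on C1, and C2 a methylene end. On the left-hand side of each reaction stand two separate molecules, this alkene and an organic azide. The azide is a chain of three nitrogens, N6, N7 and N9, with a formal plus charge on N7 and a formal minus charge on N9. On the right-hand side stands one molecule with a ring of five atoms, N6, N7, N9, C1 and C2, and it carries no formal charges. Two bonds form, N6-C2 and N9-C1. No bond breaks. C2-C1 drops to a single bond, and so does N6-N7. The changed group is a 3-chlorophenyl ring in the 3-chlorophenyl member and a methyl group in the methyl member. On both sides it sits directly on N6, an atom whose bonds change: at the end of the azide chain on the left, and on a ring nitrogen that carries the new bond to C2 on the right.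

Structures are not part of the comparison: reactants and products are those of B3LYP-D3(BJ)/def2-SVP, and so are the harmonic frequencies; which member has the lower, that is the more negative, reaction energy is said only for differences above 1.0 kcal/mol; only the kind of energy changes; level and medium stay B3LYP-D3(BJ)/def2-SVP and the gas phase; either member's reaction energy is a difference between the separate, relaxed molecules of the two sides: right-hand side less left-hand side; in the free energies the temperature is 298.15 K and each molecule is an ideal gas at 1 atm; both reactions join two molecules into one; the entropy lost with the free motion of two molecules enters only the free energy, with a plus sign.

The reaction energies in electronic energy are -29.4 kcal/mol (the 3-chlorophenyl member) and -29.0 kcal/mol (the methyl member); with a difference of 0.4 kcal/mol no lower member is named.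

Taken in free energy, the reaction energy is -13.0 kcal/mol in the 3-chlorophenyl member's case and -11.6 kcal/mol in the methyl member's, so that the 3-chlorophenyl member lies 1.4 kcal/mol lower.

The difference, the methyl member's reaction energy less the 3-chlorophenyl member's, is what a formal exchange would cost or give: the methyl member's reaction forwards together with the 3-chlorophenyl member's backwards.

On going from electronic energy to free energy the reaction energy of the 3-chlorophenyl member shifts by +16.4 kcal/mol, the one of the methyl member by +17.4 kcal/mol; the difference between the two changes by 1.0 kcal/mol, from +0.4 kcal/mol to +1.4 kcal/mol.

For this class the count runs over 490 pairs, which draw on 505 reactions: the median sizes are 17.6 kcal/mol for the shift of a reaction energy and 0.4 kcal/mol for the change of a difference; in eight pairs out of ten the change stays at 0.7 kcal/mol or less; 350 pairs can be ranked in electronic energy, and in free energy the ranking is unchanged in 320, reversed in 1 and lost, as too close, in 29; the pairs counted for the class include this pair.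

If a further pair from the class is to be judged, estimate the difference in free energy by the one in electronic energy; eight times out of ten the two lie within 0.7 kcal/mol; the lower member stays the lower in 320 of 350 pairs that can be ranked; for a single reaction energy the median shift is 17.6 kcal/mol: at least twice a difference's 0.4 kcal/mol; agreement between the two settings is counted; the accuracy of the harmonic treatment is a separate matter.

In this pair the difference changes by 1.0 kcal/mol, outside the rule's 0.7 kcal/mol; no ranking can be given in electronic energy; in free energy the 3-chlorophenyl member is the lower.

How often such an estimate holds was counted on some computed cases of the class; for further cases it may hold less often.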